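Look at the two molecules as drawn, and start with what sits on the reacting atoms. The alcohol `CC(O)CC[OH:9]` carries a primary hydroxyl group, O9 with its hydrogen H9, at the end of a carbon chain. A second hydroxyl group sits on a carbon further along that chain, next to the methyl end. The partner `[O:7]=[NH:3]` is small: N3 bears one hydrogen and is double-bonded to O7. The product is `CC(O)CC[O:9][NH:3][OH:7]`.

Which bonds have to change? N3-O9 forms, O7-H9 forms, and O9-H9 breaks. The double bond N3-O7 drops to a single bond. You can see that the reacting atoms N3, O7, H9 and O9 form a ring of four atoms at the transition state.

What would you expect from these drawings alone? A forecaster who saw only the structures reasoned that the tight ring would align the orbitals poorly, so the barrier should lie above that of a simple proton transfer. The forecaster pictured the attack of O9 on N3 coming first, with the proton expected to move only afterwards. That should give the path two stages through its one saddle point. Within the proton's own motion, the forecaster thought the old bond to H9 would weaken before the new one took hold. The forecaster concluded that the transition state would be late.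

Now we walk the path from the reactant end. Two conventions before any number: bond orders are Wiberg bond orders in the IAO basis and charges are IAO charges. Also, energies are given in electronic energy at B3LYP-D3(BJ)/def2-SVP in the gas phase, unless something else is named, and a barrier is counted from the complex of the two partners.

Where do the four ring atoms stand in the middle of the stretch? Keep your eye on H9 between its two oxygens: 51% into the stretch of the path in which the bonds change, the electronic energy at B3LYP-D3(BJ)/def2-SVP in the gas phase stands at 48.7 kcal/mol above the complex of the two partners; N3-O9 is 1.81 Å long (bond order 0.59), O7-H9 is 1.27 Å long (0.37), O9-H9 is 1.20 Å long (0.49).

Where is the top? In the calculation, the transition state comes at 53% of the stretch of the path in which the bonds change. The climb to it is a barrier in electronic energy above the complex of the two partners at B3LYP-D3(BJ)/def2-SVP in the gas phase that comes to 49.1 kcal/mol. A single-point check on the same geometry yields a barrier in electronic energy above the complex of the two partners at ωB97M-V/def2-TZVP//B3LYP-D3(BJ)/def2-SVP in the gas phase that comes to 51.5 kcal/mol. On the height, then, the blind forecast of 33.0 kcal/mol for the barrier in electronic energy above the complex of the two partners at B3LYP-D3(BJ)/def2-SVP in the gas phase came out 16.1 kcal/mol too low.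

And the place of the saddle point along the path? The blind forecast that the transition state would be late does not hold: judged by how far the bond changes have come, the transition state is central.

Next, ask about the proton at the saddle point itself. There, at the transition state, O9-H9 and O7-H9 are about equally far along. The blind forecast that O9-H9 would change before O7-H9 along the path stays open: the calculation does not settle it.

Move on toward the product and look again at where H9 now sits, and at the length of the new bond to nitrogen: 75% into the stretch of the path in which the bonds change, the electronic energy at B3LYP-D3(BJ)/def2-SVP in the gas phase stands at 32.9 kcal/mol above the complex of the two partners; N3-O9 is 1.71 Å long (bond order 0.86), O7-H9 is 0.99 Å long (0.75), O9-H9 is 1.70 Å long (0.11).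

That leaves the overall course of the path. The blind forecast that the path would run in two stages does not hold: the path runs in one stage.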